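Bonds to track in `C[BH-:3](C)[N+:1](c1ccoc1)=[C:7](C)C>>C[B:3](C)[N:1](c1ccoc1)[CH:7](C)C`: H3-C7 forms and B3-H3 breaks. As drawn, from left to right, this step is a hydride shift from boron to carbon in the Lewis adduct of a borane and an imine. The step starts from the Lewis adduct of the borane and the imine, and the B-N bond stays; the saddle point and the path are computed here for that adduct alone, in the gas phase. Start with the reactant, `C[BH-:3](C)[N+:1](c1ccoc1)=[C:7](C)C`. B3 carries two methyl groups and H3, its one hydrogen; it also has a bond to N1 and bears the formal minus charge. N1 bears the formal plus charge, has a double bond to C7, and carries a five-membered furan ring, joined through a ring carbon that has no bond to the ring oxygen. C7 carries two methyl groups and, as drawn, no hydrogen. H3 passes from B3 to C7, and C7-N1 drops to a single bond. The product is `C[B:3](C)[N:1](c1ccoc1)[CH:7](C)C`. Neither B3 nor N1 has a formal charge there. B3 has three neighbours: its two methyl carbons and N1. N1 has three neighbours too: B3, C7 and the furan carbon. C7 has four: the former H3, N1 and its two methyl carbons. The barriers told here are electronic energies, all at B3LYP-D3(BJ)/def2-SVP; every barrier is taken from the reactant at its lowest located minimum; every structure stays as optimised in the gas phase; a solvent model changes the energy alone. In the gas phase this step's barrier is 24.2 kcal/mol; in a conductor-like polarizable continuum model of toluene it is 25.3 kcal/mol, a shift of +1.1 kcal/mol with the change of medium. Looking at all 108 counted steps of this class, eight of ten shifts lie from +1.0 kcal/mol to +1.8 kcal/mol, around a median of +1.4 kcal/mol; this step is one of the counted; it lies within that span. For a further step that belongs to this class, add 1.4 kcal/mol to its barrier in the gas phase to estimate the one in the conductor-like model of toluene; the margin that goes with the estimate is 0.4 kcal/mol, the farthest that the span runs from its median; the margin takes up the spread of the shift: how near a continuum model comes to a real solvent is another matter. Carried out on this step, the rule gives 24.2 kcal/mol plus 1.4 kcal/mol, that is 25.6 kcal/mol; computed in the conductor-like model of toluene, the barrier is 25.3 kcal/mol, a distance of 0.3 kcal/mol, inside the margin; the barrier in the gas phase, left as it is, lies 1.1 kcal/mol from the value computed in the conductor-like model of toluene.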